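`CC[C:2]1=[CH:1][CH:8]=[CH:6]C1.O=C/[CH:7]=[CH:5]/Cl`

Six atoms carry every change in this step, and at the saddle point they close a ring of six reacting atoms: C2, C1, C8 and C6 of the diene `CCC1=CC=CC1`, and C5 and C7 of the dienophile `O=C/C=C/Cl`. The labelled reaction is `CC[C:2]1=[CH:1][CH:8]=[CH:6]C1.O=C/[CH:7]=[CH:5]/Cl>>CC[C@@:2]12C[C@@H:6]([CH:8]=[CH:1]1)[C@@H:7](C=O)[C@@H:5]2Cl`. In the diene, C2 bears the ethyl group and C6 is the unsubstituted terminus; the ring methylene links these two carbons. In the dienophile, C5 carries chlorine and C7 carries the aldehyde group. Two bonds form, C2-C5 and C6-C7. C2-C1 drops to a single bond, C8-C6 drops to a single bond, and C5-C7 drops to a single bond, while C1-C8 rises to a double bond. The product `CC[C@]12C=C[C@H](C1)[C@@H](C=O)[C@@H]2Cl` is a bicycle in which the old methylene has become the bridge. The diene is s-cis at the transition state, and the approach is endo.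

The saddle point and the minima on both sides were optimised at B3LYP-D3(BJ)/def2-SVP; every other level enters as a single point on those geometries. What remains open is a matter of numbers. How high is the barrier, and by how much does the figure differ when the level is changed? A convention comes ahead of any energy: the level is B3LYP-D3(BJ)/def2-SVP in the gas phase and the energies are given in electronic energy, unless something else is named; a barrier is counted from the separated molecules.

The shifts are taken in the order of the level names. In the calculation, going from B3LYP-D3(BJ)/def2-SVP to B3LYP-D3(BJ)/def2-TZVP//B3LYP-D3(BJ)/def2-SVP, in electronic energy in the gas phase, raises the barrier, counted from the separated molecules, by 5.5 kcal/mol. For the next level, going from B3LYP-D3(BJ)/def2-SVP to M06-2X/def2-TZVP//B3LYP-D3(BJ)/def2-SVP, in electronic energy in the gas phase, raises the barrier, counted from the separated molecules, by 6.8 kcal/mol. For the remaining one, going from B3LYP-D3(BJ)/def2-SVP to PBE0-D3(BJ)/def2-TZVP//B3LYP-D3(BJ)/def2-SVP, in electronic energy in the gas phase, raises the barrier, counted from the separated molecules, by 2.5 kcal/mol.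

These statements concern this one saddle point and these levels, nothing beyond them. As for the barriers themselves, in the same order, on the geometries optimised at B3LYP-D3(BJ)/def2-SVP, the saddle point's and those of the minima on both sides, the barrier in electronic energy above the separated molecules in the gas phase comes to 7.2 kcal/mol at B3LYP-D3(BJ)/def2-SVP, 12.7 kcal/mol at B3LYP-D3(BJ)/def2-TZVP, 14.0 kcal/mol at M06-2X/def2-TZVP and 9.7 kcal/mol at PBE0-D3(BJ)/def2-TZVP.

The reaction energies form a separate matter. The geometry's own level yields a reaction energy of -27.8 kcal/mol in electronic energy between the separate, relaxed molecules of the two sides at B3LYP-D3(BJ)/def2-SVP in the gas phase. Next stands a reaction energy of -19.7 kcal/mol in electronic energy between the separate, relaxed molecules of the two sides at B3LYP-D3(BJ)/def2-TZVP//B3LYP-D3(BJ)/def2-SVP in the gas phase. The third entry is a reaction energy of -26.8 kcal/mol in electronic energy between the separate, relaxed molecules of the two sides at M06-2X/def2-TZVP//B3LYP-D3(BJ)/def2-SVP in the gas phase. The series closes with a reaction energy of -30.3 kcal/mol in electronic energy between the separate, relaxed molecules of the two sides at PBE0-D3(BJ)/def2-TZVP//B3LYP-D3(BJ)/def2-SVP in the gas phase.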